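What does a barrier notice of a group that sits on no reacting atom and on no neighbour of one? Two molecules put that to the test. The benzyl member is `O=[c:4]1[o:6][c:8](-c2cccc(Cc3ccccc3)c2)[n:1][s:2]1` and the acetyl member is `CC(=O)c1cccc(-[c:8]2[n:1][s:2][c:4](=O)[o:6]2)c1`. Both carry the same five-membered ring, with a benzene ring on C8. In each, the ring comes apart and carbon dioxide leaves: C8-O6 breaks, S2-C4 breaks and C4-O6 rises to a double bond. C8-N1 is a triple bond in the other product, `c1ccc(Cc2cccc([C:8]#[N+:1][S-:2])c2)cc1` for the benzyl member and `CC(=O)c1cccc([C:8]#[N+:1][S-:2])c1` for the acetyl member.

The one change is the group on the benzene ring, benzyl in one molecule and acetyl in the other. It stands meta to the ring carbon that holds C8. That carbon is the neighbour of a reacting atom, and the varied group stands beyond it, at a distance from every bond that changes. What has to be known? Does the barrier respond to the swap? Do the bonds at the transition state stand differently? Does the end of the step differ?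

The barrier comes first, and with it the convention for every energy here: barriers are counted from the reactant at its lowest located minimum; unless something else is named they are given in electronic energy, in the gas phase, at ωB97M-V/def2-TZVP//B3LYP-D3(BJ)/def2-SVP. Across the pair, from the acetyl member to the benzyl member the barrier in electronic energy above the reactant at its lowest located minimum at ωB97M-V/def2-TZVP//B3LYP-D3(BJ)/def2-SVP in the gas phase goes down by 1.3 kcal/mol, from 42.3 kcal/mol to 41.0 kcal/mol.

A barrier is one number, and the transition state behind it needs a look of its own, member by member. As a measure of how far a bond has moved, bond orders are Wiberg bond orders in the IAO basis, at B3LYP-D3(BJ)/def2-SVP. The group was changed on the ring that hangs on C8. The bond to ask about next is C8-O6, set beside the other breaking bond, S2-C4. Which of the two has moved further in the benzyl member? C8-O6 is further along than S2-C4 at the transition state of the benzyl member. And with the acetyl group on the ring? C8-O6 is further along than S2-C4 at the transition state of the acetyl member.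

Where on the path does the saddle point stand? The transition state is late in both members. How far have the breaking bonds gone, and how evenly? The two members are about the same in the mean share of their change in bond order that the two breaking bonds have made, the share of its change in bond order that C8-O6 has made, the share of its change in bond order that S2-C4 has made and the synchronicity, all at the transition state.

What of the end of the step, with carbon dioxide and the chain apart? The reaction energy in electronic energy between the separate, relaxed molecules of the two sides at ωB97M-V/def2-TZVP//B3LYP-D3(BJ)/def2-SVP in the gas phase for the acetyl member, 22.5 kcal/mol, and that for the benzyl member, 21.7 kcal/mol, are about the same.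

One barrier comparison remains, from the method that gave the geometries: the barrier in electronic energy above the reactant at its lowest located minimum at B3LYP-D3(BJ)/def2-SVP in the gas phase for the benzyl member, 33.5 kcal/mol, is lower than that for the acetyl member, 34.7 kcal/mol.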